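What barrier does the step `C[C:3](C)=[C:7](C)C.N[CH2:5][NH2:6]>>[H]/[N:6]=[CH:5]/N.C[CH:3](C)[CH:7](C)C` carry, and what margin belongs to a further step of its class? At the saddle point the bonds change in a ring of six reacting atoms, taken round as C3, C7, H6, N6, C5 and H5. Sorted by what happens to the bonds, this step stands with steps that start from two molecules, from a public data set, recomputed at one level, in which likewise two carbon-hydrogen bonds form, a carbon-hydrogen bond breaks, a hydrogen-nitrogen bond breaks, a carbon-nitrogen single bond becomes a double bond and a carbon-carbon double bond becomes a single bond. The class takes in which changing bonds share an atom and leaves out all else in a structure; in size the members go up to 10 non-hydrogen atoms. The alkene `C[C:3](C)=[C:7](C)C` is tetramethylethylene, whose double bond C3-C7 carries two methyl groups on C3 and two on C7. The other molecule, `N[CH2:5][NH2:6]`, is methanediamine: C5 bears H5, a second hydrogen and two amino groups, and N6 is the nitrogen of one of those groups, bearing H6 and a second hydrogen. Two bonds break and two form: C5-H5 breaks and H5-C3 forms, while N6-H6 breaks and H6-C7 forms. In the same step C5-N6 rises to a double bond and C3-C7 drops to a single bond. The products are formamidine `[H]/[N:6]=[CH:5]/N`, whose C5 bears one hydrogen and the amino group and whose N6 bears one hydrogen, and the alkane `C[CH:3](C)[CH:7](C)C`, in which C3 and C7 each bear two methyl groups and one hydrogen. Measured from the separated molecules, the two barriers share one level, B3LYP-D3(BJ)/def2-SVP in the gas phase, which also gave geometries and harmonic frequencies; in this class two molecules meet at the saddle point. To the electronic barrier is added the change in zero-point energy, the energy that a molecule's vibrations keep even at absolute zero. With zero-point energy the barrier of this step reads 32.5 kcal/mol, in electronic energy 35.6 kcal/mol: they differ by the correction, -3.1 kcal/mol. 51 steps counted for the class: a median correction of -3.2 kcal/mol, four in five between -3.7 kcal/mol and -2.8 kcal/mol; this step's correction lies inside that range. For a further step of the class: its electronic barrier less 3.2 kcal/mol, margin 0.5 kcal/mol: enough in at least four of five counted steps. Applied here the rule yields 32.4 kcal/mol, the calculation 32.5 kcal/mol; that leaves 0.1 kcal/mol, which is inside the margin. With the geometries unchanged, a better level, ωB97M-V/def2-TZVP, gives this step an electronic barrier of 45.8 kcal/mol.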